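What the forecaster could see was the pair of drawn structures, the list of bonds that change, and the method that was to be applied; what it could not see was any energy, any length or any bond order. The reactant `C[C:5]1([CH3:3])N[CH:9]=[C:8](O)[NH:6]1` is a five-membered ring. C5 carries two methyl groups and lies between the two ring nitrogens, one of them N6. C9 and C8 are joined by a double bond, and C8 bears the hydroxyl group. In the product `C[C-:5]1N[C@@H:9]([CH3:3])[C:8](O)=[NH+:6]1` the methyl carbon C3 stands on C9, C5 is drawn with a negative formal charge, and N6 is drawn with a positive one. Read off the drawings, C5-C3 breaks and C3-C9 forms, while C5 and C9 are linked to each other only indirectly, through the unlabelled ring nitrogen on one side and through N6 and C8 on the other.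

The forecaster reasoned that a methyl group should migrate poorly compared with hydrogen. It reasoned that the methyl carbon would have to bridge two ring carbons that share no bond, and that the electronic reorganisation would be large. The barrier was therefore expected to lie beyond ordinary thermal reach. The forecaster mistakenly judged that nothing in the ring should stabilise the carbanion at C5, which is in fact stabilised by the adjacent iminium group as part of an azomethine ylide; on that mistaken premise the product was expected to sit high above the reactant. The forecaster inferred that the transition state should then look like the product. The new bond to C9 was expected to be already fairly short, and the bond to C5 was expected to be clearly stretched.

The geometry of the saddle point comes before any energy. The optimised structure is characterised by a single imaginary frequency of 512i cm-1, and the path has a single stage. The migrating methyl carbon starts with C5-C3 at 1.53 Å at the reactant end of the path. On the side of the ring carbon that receives the methyl group, the saddle point has C3-C9 at 2.21 Å at the transition state. For this contact, the forecast of 2.05 Å for C3-C9 was 0.16 Å too short. On the side of the carbon that gives it up, the same structure has C5-C3 at 2.47 Å. The forecast of 2.25 Å for C5-C3 was 0.22 Å too short.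

Lengths say where the atoms stand; how much bonding remains is a separate question and needs a definition: by bond order is meant the Wiberg bond order in the IAO basis, by charge the IAO charge, at B3LYP-D3(BJ)/def2-SVP. The calculation assigns the methyl carbon a C3-C9 bond order of 0.42 at the transition state and a C5-C3 bond order of 0.36. Expressed as progress, C3-C9 stands at 42% of its change in bond order, and C5-C3 stands at 64% of its change in bond order. Over the pair, the two forming and breaking bonds have made 53% of their change in bond order on average. Concerning the place of the saddle point along the path, the blind forecast that the transition state would be late does not hold: the saddle point is central.

The charges on the three carbons involved can be followed from the reactant end. C3 has a charge of -0.40 e on C3 at the reactant end of the path and a charge of -0.49 e on C3 at the transition state. C5 has a charge of 0.25 e on C5 at the reactant end of the path and a charge of 0.12 e on C5 at the transition state. C9 has a charge of -0.24 e on C9 at the reactant end of the path and a charge of -0.10 e on C9 at the transition state.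

There remain the energies, for which a convention must be fixed: the level is ωB97M-V/def2-TZVP//B3LYP-D3(BJ)/def2-SVP in the gas phase and the energies are given in electronic energy, unless something else is named; a barrier is counted from the minimum at the reactant end of the path. Between the two ring structures the calculation finds a reaction energy of 41.9 kcal/mol in electronic energy between the minima at the two ends of the path at ωB97M-V/def2-TZVP//B3LYP-D3(BJ)/def2-SVP in the gas phase. The climb to the saddle point is a barrier in electronic energy above the minimum at the reactant end of the path at ωB97M-V/def2-TZVP//B3LYP-D3(BJ)/def2-SVP in the gas phase that comes to 87.4 kcal/mol. As to the height, the blind forecast of 75.0 kcal/mol for the barrier in electronic energy above the minimum at the reactant end of the path at ωB97M-V/def2-TZVP//B3LYP-D3(BJ)/def2-SVP in the gas phase was 12.4 kcal/mol too low.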